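Start with the groups on and beside the atoms that react, as drawn: `CC(C)(C)O[C:4]1=[CH:5][CH2:2][N:3]=[N:7][C@@H:6]1C>>CC(C)(C)O/[C:4](=[CH:6]/C)[CH:5]=[CH2:2].[N:7]#[N:3]`. As drawn, from left to right, this step is a retro-Diels-Alder loss of dinitrogen from a 3,6-dihydropyridazine to a diene. The reactant is a ring of six atoms: C4, C5, C2, N3, N7 and C6 in that order, closed by the bond from C6 back to C4. C6 is a stereocentre that carries a methyl group and one hydrogen, and it is bonded to N7. C2, at the other end of the nitrogen-nitrogen double bond, is a methylene carbon bonded to N3. Next to C6 stands C4, which carries a tert-butoxy group through its oxygen and is joined by a double bond to C5, a carbon with one hydrogen. C6-N7 breaks and C2-N3 breaks. N3-N7 rises from a double to a triple bond and leaves as dinitrogen. C6-C4 rises to a double bond, C5-C2 rises to a double bond, and C4-C5 drops to a single bond. C6 is no longer a stereocentre: in the diene `[CH2:2]=[CH:5]/[C:4](=[CH:6]\C)OC(C)(C)C`, the methyl group on C6 and the oxygen on C4 stand trans across C6-C4. Every barrier is taken from the reactant at its lowest located minimum; the level is B3LYP-D3(BJ)/def2-SVP throughout, and the kind of energy is electronic; a solvent model enters by single points alone, on the geometries optimised in the gas phase. This step's barrier is 13.7 kcal/mol in the gas phase and 14.7 kcal/mol in a conductor-like polarizable continuum model of toluene, a shift of +1.0 kcal/mol with the change of medium. With 345 steps of this class counted, a median shift of +1.0 kcal/mol is found, and a span of +0.5 kcal/mol to +1.2 kcal/mol for eight of ten; this step is one of the counted; it lies within that span. As for a further step of this class, the estimate of the barrier in the conductor-like model of toluene is the value in the gas phase plus 1.0 kcal/mol, plus or minus 0.5 kcal/mol (so far does the span reach from its median); the margin takes up the spread of the shift: how near a continuum model comes to a real solvent is another matter. For the step at hand, 13.7 kcal/mol plus 1.0 kcal/mol gives 14.7 kcal/mol, the very value computed in the conductor-like model of toluene, to the tenth; had nothing been added, 1.0 kcal/mol would lie between the two.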